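`CC[N+:6](=[CH2:5])[C-:2](C#N)[C:7](C1CCCC1)=[O:3]>>CC[N:6]1[CH2:5][O:3][C:7](C2CCCC2)=[C:2]1C#N`

`CC[N+:6](=[CH2:5])[C-:2](C#N)[C:7](C(C)(C)C)=[O:3]>>CC[N:6]1[CH2:5][O:3][C:7](C(C)(C)C)=[C:2]1C#N`

One class holds both reactions shown: taken from left to right as drawn, either one is a ring closure of an acyl azomethine ylide to a 4-oxazoline.

The single change between the two reactions is the group on C7: a cyclopentyl ring in the cyclopentyl member, a tert-butyl group in the tert-butyl member. On the left-hand side of each member stands an open chain. N6 carries an ethyl group and a formal plus charge and is double-bonded to the methylene carbon C5. N6 is also joined to C2, which carries a formal minus charge and a cyano group. C2 is bonded to the carbonyl carbon C7, whose oxygen is O3. On the right-hand side stands a neutral five-membered ring. Its ring atoms are N6, C5, O3, C7 and C2. The new bond is C5-O3, and it closes that ring. N6-C5 drops to a single bond. C7-O3 drops to a single bond. C2-C7 rises to a double bond. Both formal charges are gone. The varied group is attached directly to C7 on both sides, an atom whose bonds change. On the left-hand side C7 holds it as the carbonyl carbon; on the right-hand side C7 holds it as a ring atom between O3 and C2. O3, one end of the new bond, is next to C7 on both sides.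

The structures of reactants and products were optimised once, in the gas phase, and both media use them; for both members the reaction energy is taken between the reactant and the product, each at its lowest located minimum, right-hand side less left-hand side; which member has the lower, that is the more negative, reaction energy is said only for differences above 1.0 kcal/mol; the four reaction energies are electronic energies, computed at B3LYP-D3(BJ)/def2-SVP.

In the gas phase the reaction energy of the cyclopentyl member is -2.5 kcal/mol and that of the tert-butyl member -4.6 kcal/mol, so that the tert-butyl member lies 2.1 kcal/mol lower.

In a conductor-like polarizable continuum model of acetonitrile, 0.2 kcal/mol is computed as the reaction energy of the cyclopentyl member, -2.2 kcal/mol as that of the tert-butyl member; the two differ by 2.4 kcal/mol, with the tert-butyl member the lower.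

Subtracting the cyclopentyl member's reaction energy from the tert-butyl member's gives the energy of a formal exchange: the tert-butyl member's reaction forwards, the cyclopentyl member's backwards.

As the medium changes, the cyclopentyl member's reaction energy shifts by +2.7 kcal/mol, the tert-butyl member's by +2.4 kcal/mol; the difference between the two changes by 0.3 kcal/mol, from -2.1 kcal/mol to -2.4 kcal/mol.

From 33 reactions of this class 30 pairs were formed and counted: the median shift of a reaction energy is 4.0 kcal/mol in size, the median change of a difference 0.6 kcal/mol; eight in ten differences change by 0.7 kcal/mol or less; ranking is possible in the gas phase for 23 pairs: in the conductor-like model of acetonitrile the ranking comes out the same in 21, opposite in none, too close to call in 2; the pairs counted for the class include this pair.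

Looking ahead to the next pair of this class, carry the difference in the gas phase over unchanged; eight times out of ten the difference in the conductor-like model of acetonitrile lies within 0.7 kcal/mol of that; in 21 of the 23 ranked pairs the lower member stays the same; a difference changes by 0.6 kcal/mol in the median, a reaction energy on its own shifts by 4.0 kcal/mol: at least twice as much; agreement between the two settings is counted; the accuracy of the continuum model is a separate matter.

This pair: a change of 0.3 kcal/mol in the difference, within the 0.7 kcal/mol that covers eight pairs in ten; the tert-butyl member stays the lower member, in the gas phase and in the conductor-like model of acetonitrile.

How often such an estimate holds was counted on some computed cases of the class; for further cases it may hold less often.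

On the same geometries the more reliable ωB97M-V/def2-TZVP gives gas-phase reaction energies of -8.9 kcal/mol for the cyclopentyl member and -11.2 kcal/mol for the tert-butyl member. In acetonitrile that makes -6.2 kcal/mol for the cyclopentyl member, which is downhill, not uphill.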